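I read the two molecules as drawn. The azide `N#CC[N:5]=[N+:7]=[N-:2]` carries a cyanomethyl group on N5, and N2 is its free end, with N7 between them. The alkene `O=C[CH:4]=[CH2:3]` carries an aldehyde group on C4, while C3 is a plain methylene end. The product is `N#CC[N:5]1[N:7]=[N:2][C@@H:4](C=O)[CH2:3]1`. N5-C3 forms. N2-C4 forms. A five-membered ring results, with the aldehyde group next to N2 and the cyanomethyl group still on N5. C3-C4 drops to a single bond, and so does N5-N7.

That is one step through one saddle point. How high is it? And which number do I mean when I say the barrier?

I fix a convention before I quote anything: what follows is electronic energy at ωB97M-V/def2-TZVP on geometries from B3LYP-D3(BJ)/def2-SVP in the gas phase wherever nothing else is named, with each barrier counted from the separated molecules. On that footing the calculation finds a barrier of 15.9 kcal/mol in electronic energy above the separated molecules at ωB97M-V/def2-TZVP//B3LYP-D3(BJ)/def2-SVP in the gas phase.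

Now I change what I count, one move at a time. I note that going from electronic energy to electronic energy with zero-point energy at B3LYP-D3(BJ)/def2-SVP in the gas phase raises the barrier, counted from the separated molecules, by 1.5 kcal/mol. The result is a barrier of 17.4 kcal/mol in electronic energy with zero-point energy above the separated molecules at ωB97M-V/def2-TZVP//B3LYP-D3(BJ)/def2-SVP in the gas phase.

I take the next move. The computed value is a barrier of 16.7 kcal/mol in enthalpy above the separated molecules at ωB97M-V/def2-TZVP//B3LYP-D3(BJ)/def2-SVP in the gas phase. Seen as a move, going from electronic energy to enthalpy at B3LYP-D3(BJ)/def2-SVP in the gas phase moves the barrier, counted from the separated molecules, by 0.8 kcal/mol, which counts as about the same.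

I go on. The same saddle point now stands for a barrier of 29.4 kcal/mol in free energy (harmonic, 1 atm) above the separated molecules at ωB97M-V/def2-TZVP//B3LYP-D3(BJ)/def2-SVP in the gas phase. For this move, going from electronic energy to free energy (harmonic, 1 atm) at B3LYP-D3(BJ)/def2-SVP in the gas phase raises the barrier, counted from the separated molecules, by 13.5 kcal/mol.

What about the low modes? With the other treatment I get a barrier of 30.1 kcal/mol in free energy (low modes after Grimme, 1 atm) above the separated molecules at ωB97M-V/def2-TZVP//B3LYP-D3(BJ)/def2-SVP in the gas phase.

One choice remains, the standard state. The standard state of a free energy for dissolved species is a fixed reference concentration of one mole per litre, in place of the reference pressure used for a gas. With harmonic modes the optimised structures yield a barrier of 27.5 kcal/mol in free energy (harmonic, 1 M) above the separated molecules at ωB97M-V/def2-TZVP//B3LYP-D3(BJ)/def2-SVP in the gas phase. With both choices made, I end at a barrier of 28.2 kcal/mol in free energy (low modes after Grimme, 1 M) above the separated molecules at ωB97M-V/def2-TZVP//B3LYP-D3(BJ)/def2-SVP in the gas phase.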